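`C[C@@:1]1([CH:2]=O)[CH:3]=[CH:8][CH:7]=[C:9]1C1CCCC1>>C[C:1]1=[CH:3][CH:8]=[CH:7][C@:9]1(C1CCCC1)[CH:2]=O`

`C[C@:1]1([CH:2]=O)[CH:3]=[CH:8][CH:7]=[C:9]1c1ccc([N+](=O)[O-])cc1>>C[C:1]1=[CH:3][CH:8]=[CH:7][C@@:9]1(c1ccc([N+](=O)[O-])cc1)[CH:2]=O`

The two reactions drawn here belong to one class: read from left to right, each is a [1,5]-sigmatropic shift of an acyl group around a cyclopentadiene ring.

The cyclopentyl member and the 4-nitrophenyl member share their ring and the formyl group that changes place on it. Each reactant is a cyclopentadiene, a ring of five carbons. The ring atoms run in the order C1, C3, C8, C7, C9, with C9 joined back to C1. C1 is the saturated ring carbon; it bears a methyl group and the formyl group, whose carbon is C2. The two ring double bonds lie between C3 and C8 and between C7 and C9.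

In both members one bond forms and one breaks: C2-C9 forms and C2-C1 breaks, so the formyl group passes from C1 to its ring neighbour C9. The ring bonds are redrawn in the same step: C1-C3 rises to a double bond, C7-C8 rises to a double bond, C9-C7 drops to a single bond and C8-C3 drops to a single bond.

The one group that differs is the substituent on C9: a cyclopentyl group in the cyclopentyl member, a 4-nitrophenyl group in the 4-nitrophenyl member. C9 is the atom that gains the new bond to C2, so the changed group sits directly on a reacting atom. The cyclopentyl group is a saturated ring; the 4-nitrophenyl group is a benzene ring joined to C9 through the carbon para to the nitro group.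

Each product is again a cyclopentadiene. Its saturated ring carbon is now C9, bearing the varied group and the formyl group, and C1 keeps its methyl group.

Either member's barrier starts from the reactant at its lowest located minimum; the kind of energy and the medium stay the same throughout: electronic energy, in the gas phase; a gap is called only where it is larger than 1.0 kcal/mol; the geometries come from B3LYP-D3(BJ)/def2-SVP for both levels.

At B3LYP-D3(BJ)/def2-SVP the calculation gives 13.8 kcal/mol for the cyclopentyl member and 17.5 kcal/mol for the 4-nitrophenyl member: the cyclopentyl member has the lower one, by 3.7 kcal/mol.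

For the cyclopentyl member the barrier at B3LYP-D3(BJ)/def2-TZVP is 13.7 kcal/mol, for the 4-nitrophenyl member it is 17.1 kcal/mol; between the two lies a gap of 3.4 kcal/mol, the cyclopentyl member being the lower.

Set against B3LYP-D3(BJ)/def2-SVP, B3LYP-D3(BJ)/def2-TZVP moves the cyclopentyl member's barrier by -0.1 kcal/mol and the 4-nitrophenyl member's by -0.4 kcal/mol; the gap between the two, counted as the 4-nitrophenyl member's barrier less the cyclopentyl member's, changes from +3.7 kcal/mol to +3.4 kcal/mol, by 0.3 kcal/mol.

Over 155 counted pairs, made of 129 reactions of this class, the median size of a barrier's move is 0.4 kcal/mol, that of a gap's move 0.2 kcal/mol; 0.5 kcal/mol or less holds for eight of ten gaps; 65 of the pairs have a gap that is called at B3LYP-D3(BJ)/def2-SVP: at B3LYP-D3(BJ)/def2-TZVP the order is kept in 61 of these, turned round in none and too close to call in 4; this pair is one of those counted.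

With a further pair of the class in view, what the gap is at B3LYP-D3(BJ)/def2-SVP serves as the estimate at B3LYP-D3(BJ)/def2-TZVP, and 0.5 kcal/mol is what eight of ten keep within; the barriers themselves move at least twice as far: 0.4 kcal/mol in the median against 0.2 kcal/mol; these numbers leave aside how near either level comes to the truth.

Worked on this pair: a move of 0.3 kcal/mol, within the 0.5 kcal/mol that eight of ten keep; the pair's order holds: the cyclopentyl member has the lower barrier at B3LYP-D3(BJ)/def2-SVP and at B3LYP-D3(BJ)/def2-TZVP.

How often such an estimate holds was counted on some computed cases of the class; for further cases it may hold less often.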